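For the step `C[N-:3][N+:7]#[C:5]C(F)(F)F.C[C:2](c1cccs1)=[O:6]>>C[N:3]1[N:7]=[C:5](C(F)(F)F)[O:6][C@@:2]1(C)c1cccs1`, which bonds change, how far have they come at the transition state, and how high is the barrier?

As drawn, C5 carries the trifluoromethyl group and is triply bonded to N7. N7 bears the formal positive charge and is bonded to N3, which bears a methyl group and the formal negative charge. C2 carries a methyl group and a thiophene ring and is double-bonded to O6. Partner A is `C[N-:3][N+:7]#[C:5]C(F)(F)F`, which bears N3, C5 and N7, and partner B is `C[C:2](=[O:6])c1cccs1`, which bears C2 and O6. As drawn, from left to right, this step is a 1,3-dipolar cycloaddition of a nitrile imine to a carbonyl group.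

Two bonds form, C5-O6 and N3-C2, and a ring closes through N3, N7, C5, O6 and C2. In the drawing, O6-C2 drops to a single bond and the triple bond C5-N7 becomes a double bond. By bond order is meant the Wiberg bond order in the IAO basis, by charge the IAO charge, at B3LYP-D3(BJ)/def2-SVP.

How long are the new bonds at the saddle point, and how far has each come? The optimised structure has lengths of 1.94 Å for C5-O6 and 2.33 Å for N3-C2 at the transition state. In terms of bond order, the bond order of N3-C2 at the transition state, 0.20, is smaller than that of C5-O6, 0.32. C5-O6 has covered 31% of the way to its product bond order at the transition state, and N3-C2 has covered 21% of the way to its product bond order. The bonds of the partners stand at a bond order of 1.89 for C5-N7 and a bond order of 1.51 for O6-C2.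

Does charge pass between the partners here? The calculation finds a net charge of 0.00 e on partner A at the transition state and a net charge of 0.00 e on partner B at the transition state.

Where does this point lie on the path? The saddle point is early, and the path has a single stage.

How high is the climb? The setting, unless another is named: electronic energy, ωB97M-V/def2-TZVP//B3LYP-D3(BJ)/def2-SVP, the gas phase, with a barrier measured from the complex of the two partners. For this step the computed result is a barrier of 15.8 kcal/mol at ωB97M-V/def2-TZVP//B3LYP-D3(BJ)/def2-SVP in the gas phase, in electronic energy, above the complex of the two partners.

What does it cost to bend each partner into shape? The electronic distortion energy of partner B at B3LYP-D3(BJ)/def2-SVP in the gas phase, 4.3 kcal/mol, is smaller than that of partner A, 19.0 kcal/mol. Against this distortion stands an electronic interaction energy of -18.7 kcal/mol between the two distorted partners at the transition state at B3LYP-D3(BJ)/def2-SVP in the gas phase.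

Where does the step end? The ring product lies at the end of the path, with a -47.1 kcal/mol reaction energy at ωB97M-V/def2-TZVP//B3LYP-D3(BJ)/def2-SVP in the gas phase, in electronic energy, between the minima at the two ends of the path.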